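`[NH:9]=[CH2:4].C=[CH:7][C:8](=O)OC`

On the ester side, C8 carries a carbonyl oxygen and a methoxy group and is tied to the vinyl carbon C7, and a methylene end sits double-bonded to C7. On the other side, C4 and N9 are the two ends of the simplest imine, `C=N`, with hydrogens and nothing else on them. Written out, the step is `[NH:9]=[CH2:4].C=[CH:7][C:8](=O)OC>>C=[CH:7][CH2:4][NH:9][C:8](=O)OC`. C4-C7 forms, N9-C8 forms, C8-C7 breaks and C4-N9 drops to a single bond. The methylene end stays double-bonded to C7 in the drawing. The reacting atoms make a ring of four atoms at the transition state.

The forecaster reasoned that the carbonyl oxygen and methoxy group on C8 would make it the electrophilic site and the lone pair on N9 the nucleophile. N9 should attack C8 first and build a tetrahedral carbon there. The forecaster expected C7 to shift from C8 onto C4 only once that contact was well developed. It reasoned that N9-C8 would therefore change ahead of C8-C7. The forecaster pictured a path through its single transition state in two recognisable stages. It argued that breaking a carbon-carbon single bond through a four-atom arrangement should cost more than ordinary pericyclic steps. The forecaster concluded that the saddle should sit roughly midway, a central transition state.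

Now to the computed path. Unless something else is named, an energy here is an electronic energy at B3LYP-D3(BJ)/def2-SVP in the gas phase, and a barrier is counted from the complex of the two partners. Also, bond orders are Wiberg bond orders in the IAO basis. Watching C4-C7, N9-C8 and C8-C7 along the path, one finds that at 49% of the stretch of the path in which the bonds change the electronic energy at B3LYP-D3(BJ)/def2-SVP in the gas phase is 78.7 kcal/mol above the complex of the two partners, with C4-C7 at 2.06 Å (bond order 0.32), N9-C8 at 1.66 Å (0.61), C8-C7 at 1.80 Å (0.64).

Where does the transition state lie? The transition state comes at 52% of the stretch of the path in which the bonds change. The blind forecast that the transition state would be central holds: judged by how far the bond changes have come at the transition state, 47% on average (under 40% early, over 60% late), the transition state is central; the per cent of the stretch says where it lies on the way, which is another measure.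

How high is that saddle? The step costs a barrier of 82.0 kcal/mol in electronic energy above the complex of the two partners at ωB97M-V/def2-TZVP//B3LYP-D3(BJ)/def2-SVP in the gas phase. The path's own figure is a barrier of 79.6 kcal/mol in electronic energy above the complex of the two partners at B3LYP-D3(BJ)/def2-SVP in the gas phase. The blind forecast of 52.0 kcal/mol for the barrier in electronic energy above the complex of the two partners at B3LYP-D3(BJ)/def2-SVP in the gas phase lies 27.6 kcal/mol under the calculated value.

Do the bonds change together or one after the other? The blind forecast that N9-C8 would change before C8-C7 along the path has the numbers leaning in its favour: they put N9-C8 ahead, though not by enough on every measure for a firm call. Bond by bond, N9-C8 is half changed at 47% of the stretch of the path in which the bonds change, C8-C7 is half changed at 55% of that stretch, and C4-C7 is half changed at 57% of that stretch. At the transition state, C4-C7 is less advanced than N9-C8, and at the transition state, C8-C7 and C4-C7 are about equally far along. Turning to the shape of the path, the blind forecast that the path would run in two stages does not hold: the path has a single stage.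

Look once more at C8-C7, C4-C7 and N9-C8: at 97% of the stretch of the path in which the bonds change the electronic energy at B3LYP-D3(BJ)/def2-SVP in the gas phase is 7.0 kcal/mol above the complex of the two partners, with C4-C7 at 1.62 Å (bond order 0.98), N9-C8 at 1.43 Å (1.02), C8-C7 at 2.31 Å (0.03). The point at 97% of that stretch is not the path's end: its energy stands 34.3 kcal/mol above the minimum at the product end of the path. The step has a reaction energy of -27.3 kcal/mol in electronic energy between the minima at the two ends of the path at B3LYP-D3(BJ)/def2-SVP in the gas phase.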